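The bonds to be made in `CC[C:5]#[N+:7][CH2-:3].CO/[CH:2]=[CH:1]/C>>CC[C:5]1=[N:7][CH2:3][C@H:2](OC)[C@H:1]1C` are C5-C1 and C3-C2, and the drawing breaks none. As drawn, from left to right, this step is a 1,3-dipolar cycloaddition of a nitrile ylide to an alkene. The ylide `[CH2-:3][N+:7]#[C:5]CC` carries an ethyl group on C5, a formal positive charge on N7 and a formal negative charge on the methylene carbon C3. The alkene `C/[CH:1]=[CH:2]/OC` carries a methyl group on C1 and a methoxy group on C2. C5 bonds to the methyl-bearing carbon, and C3 bonds to the methoxy-bearing carbon. In `CC[C:5]1=[N:7][CH2:3][C@H:2](OC)[C@H:1]1C` the atoms C5, N7, C3, C2 and C1 make up a five-membered ring with no formal charge left. C1-C2 drops to a single bond. The triple bond at N7 is drawn double in the ring, and C1 and C2 are drawn as stereocentres.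

The saddle point between these structures and the minima on both sides were optimised at B3LYP-D3(BJ)/def2-SVP. Every other level in this discussion is a single point on those geometries. How high is the barrier to making C5-C1 and C3-C2, and how much does that number depend on the level at which it is evaluated? What is the reaction energy at each level? A convention is needed before any number: the level is B3LYP-D3(BJ)/def2-SVP in the gas phase, the energies are given in electronic energy and a barrier is counted from the separated molecules, unless something else is named.

The shifts come before the barriers themselves. In the calculation, two of the single points change the basis set alone. Set against B3LYP-D3(BJ)/def2-SVP, B3LYP-D3(BJ)/6-31G(d)//B3LYP-D3(BJ)/def2-SVP lowers the barrier, counted from the separated molecules, by 1.4 kcal/mol; both barriers are in electronic energy in the gas phase. Set against B3LYP-D3(BJ)/def2-SVP, B3LYP-D3(BJ)/def2-TZVP//B3LYP-D3(BJ)/def2-SVP raises the barrier, counted from the separated molecules, by 1.8 kcal/mol; both barriers are in electronic energy in the gas phase. One single point changes the functional alone. Set against B3LYP-D3(BJ)/def2-SVP, PBE0-D3(BJ)/def2-SVP//B3LYP-D3(BJ)/def2-SVP moves the barrier, counted from the separated molecules, by 0.9 kcal/mol: the two values count as about the same; both barriers are in electronic energy in the gas phase. The remaining two change both the functional and the basis set. Set against B3LYP-D3(BJ)/def2-SVP, ωB97M-V/def2-TZVP//B3LYP-D3(BJ)/def2-SVP raises the barrier, counted from the separated molecules, by 3.0 kcal/mol; both barriers are in electronic energy in the gas phase. Set against B3LYP-D3(BJ)/def2-SVP, ωB97X-D/def2-TZVP//B3LYP-D3(BJ)/def2-SVP raises the barrier, counted from the separated molecules, by 4.3 kcal/mol; both barriers are in electronic energy in the gas phase.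

These are differences, and the values behind them are still to be stated. What height does each level assign to the saddle point itself? In the calculation, on the geometries optimised at B3LYP-D3(BJ)/def2-SVP, the saddle point's and those of the minima on both sides, the barrier in electronic energy above the separated molecules in the gas phase comes to 8.9 kcal/mol at B3LYP-D3(BJ)/def2-SVP, 7.5 kcal/mol at B3LYP-D3(BJ)/6-31G(d), 10.7 kcal/mol at B3LYP-D3(BJ)/def2-TZVP, 8.0 kcal/mol at PBE0-D3(BJ)/def2-SVP, 11.9 kcal/mol at ωB97M-V/def2-TZVP and 13.2 kcal/mol at ωB97X-D/def2-TZVP.

Now the two sides of the equation, the separated molecules on one and the relaxed ring on the other. What lies between them at each level, taken in the same order? The calculation places the step at a -67.2 kcal/mol reaction energy between the separate, relaxed molecules of the two sides, in electronic energy at B3LYP-D3(BJ)/def2-SVP in the gas phase. Beside it stand a -70.3 kcal/mol reaction energy between the separate, relaxed molecules of the two sides, in electronic energy at B3LYP-D3(BJ)/6-31G(d)//B3LYP-D3(BJ)/def2-SVP in the gas phase and a -62.5 kcal/mol reaction energy between the separate, relaxed molecules of the two sides, in electronic energy at B3LYP-D3(BJ)/def2-TZVP//B3LYP-D3(BJ)/def2-SVP in the gas phase. The single point that changes the functional alone yields a -76.9 kcal/mol reaction energy between the separate, relaxed molecules of the two sides, in electronic energy at PBE0-D3(BJ)/def2-SVP//B3LYP-D3(BJ)/def2-SVP in the gas phase. The two that change functional and basis set yield a -74.7 kcal/mol reaction energy between the separate, relaxed molecules of the two sides, in electronic energy at ωB97M-V/def2-TZVP//B3LYP-D3(BJ)/def2-SVP in the gas phase and a -72.3 kcal/mol reaction energy between the separate, relaxed molecules of the two sides, in electronic energy at ωB97X-D/def2-TZVP//B3LYP-D3(BJ)/def2-SVP in the gas phase.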